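`[CH2:1]=[NH+:4][CH2-:8].COc1cccc([C:5]#[CH:6])c1`

One change only: the aryl ring on C5 of the alkyne. The 3-methoxyphenyl member starts from `[CH:6]#[C:5]c1cccc(OC)c1`, the pentafluorophenyl member from `[CH:6]#[C:5]c1c(F)c(F)c(F)c(F)c1F`, and both meet the same partner, `C=[NH+][CH2-]`. One ring carries a single methoxy group meta to C5, the other carries fluorine on all five free positions.

The step with labels, for the 3-methoxyphenyl member: `[CH2:1]=[NH+:4][CH2-:8].COc1cccc([C:5]#[CH:6])c1>>COc1cccc([C:5]2=[CH:6][CH2:1][NH:4][CH2:8]2)c1`. The pentafluorophenyl member is drawn the same way, with its own ring on C5. C1-C6 forms and C8-C5 forms, so a five-membered ring closes through C1, N4, C8, C5 and C6. C1-N4 drops to a single bond, and C6-C5 goes from triple to double as drawn. The varied ring is bonded directly to C5, an atom that gains a bond in this step, and C6 is its neighbour.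

Open questions. How far does swapping the ring move the barrier, and in which direction? Does the swap show up at C8-C5, the bond on the substituted carbon, or at C1-C6, one atom away?

Read every energy as electronic energy at ωB97M-V/def2-TZVP on geometries from B3LYP-D3(BJ)/def2-SVP in the gas phase unless the sentence names something else, and every barrier as measured from the separated molecules. In the calculation, going from the pentafluorophenyl member to the 3-methoxyphenyl member raises the barrier in electronic energy above the separated molecules at ωB97M-V/def2-TZVP//B3LYP-D3(BJ)/def2-SVP in the gas phase by 3.1 kcal/mol, from -2.2 kcal/mol to 0.9 kcal/mol.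

Now the two transition states. The group stands on C5. The bond to ask about is C8-C5, and then C1-C6. The bond orders are of Wiberg's kind, in the IAO basis and the charges are IAO charges, at B3LYP-D3(BJ)/def2-SVP. The two members are about the same in the share of its change in bond order that C1-C6 has made, the share of its change in bond order that C8-C5 has made, the charge on C1, the charge on C8 and the charge on C5, all at the transition state. As for the position on the path, the transition state is early in both members.

Of the four reacting carbons, C6 stands apart from that list. At that carbon, the charge on C6 at the transition state of the 3-methoxyphenyl member, -0.24 e, is more negative than that at the transition state of the pentafluorophenyl member, -0.20 e.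

Where does the step end? The products are `COc1cccc([C:5]2=[CH:6][CH2:1][NH:4][CH2:8]2)c1` and `Fc1c(F)c(F)c([C:5]2=[CH:6][CH2:1][NH:4][CH2:8]2)c(F)c1F`, each with a five-membered ring holding the C6-C5 double bond. Comparing the two ends of the path, the reaction energy in electronic energy between the separate, relaxed molecules of the two sides at ωB97M-V/def2-TZVP//B3LYP-D3(BJ)/def2-SVP in the gas phase for the 3-methoxyphenyl member, -87.4 kcal/mol, is higher than that for the pentafluorophenyl member, -88.8 kcal/mol.

A closing look at the two barriers: the barrier in electronic energy above the separated molecules at B3LYP-D3(BJ)/def2-SVP in the gas phase for the 3-methoxyphenyl member, -1.4 kcal/mol, is higher than that for the pentafluorophenyl member, -5.1 kcal/mol.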